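Start with what sits on the atoms that have to react. In `COC(=O)[C:3](C)=[N+:2]=[N-:5]`, C3 carries a methyl group and a methyl ester, and it is joined to the chain N2 and N5, with the plus charge on N2 and the minus charge on N5. In `CC(=O)OC[C:9]#[C:7]C`, the triple bond C7-C9 has a methyl group on C7, and C9 bears a methylene group with an acetate on it. So each end of the alkyne has a substituent, and C3 has two.

Written out, the step is `COC(=O)[C:3](C)=[N+:2]=[N-:5].CC(=O)OC[C:9]#[C:7]C>>COC(=O)[C@:3]1(C)[N:2]=[N:5][C:9](COC(C)=O)=[C:7]1C`.

The step drawn here, read from left to right, is a 1,3-dipolar cycloaddition of a diazo compound to an alkyne.

Two new bonds form, C3-C7 and N5-C9, and C3-N2 drops to a single bond. The triple bond between C7 and C9 is drawn as a double bond in the product, and the ring of that product runs through C3, N2, N5, C9 and C7. C3 ends up holding both its methyl group and its ester.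

The saddle point and the minima on both sides were optimised at B3LYP-D3(BJ)/def2-SVP, and every other level here is a single point on those structures. At the saddle point the reacting atoms form a ring of five atoms, and the arrangement is s-trans: the non-reacting carbonyl group on C3 has its oxygen on the side of its bond to C3 away from the double bond C3-N2.

A chemist planning this reaction wants one number for the barrier. How high is it, and how far does that number differ from level to level?

For the energies, here the level is B3LYP-D3(BJ)/def2-SVP in the gas phase, energies are told in electronic energy and a barrier is measured from the separated molecules, save where something else is named. The optimised structures start us off with a 12.0 kcal/mol barrier at B3LYP-D3(BJ)/def2-SVP in the gas phase, in electronic energy, above the separated molecules. Taking the dispersion term away leaves a 24.6 kcal/mol barrier at B3LYP/def2-SVP//B3LYP-D3(BJ)/def2-SVP in the gas phase, in electronic energy, above the separated molecules. A change of basis set brings a 17.5 kcal/mol barrier at B3LYP-D3(BJ)/def2-TZVP//B3LYP-D3(BJ)/def2-SVP in the gas phase, in electronic energy, above the separated molecules. A change of functional, on the original basis set, brings a 16.5 kcal/mol barrier at ωB97X-D/def2-SVP//B3LYP-D3(BJ)/def2-SVP in the gas phase, in electronic energy, above the separated molecules.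

Now the two ends of the step, reactants against ring. The optimised structures come with a -49.0 kcal/mol reaction energy at B3LYP-D3(BJ)/def2-SVP in the gas phase, in electronic energy, between the separate, relaxed molecules of the two sides. The dispersion term taken away, the calculation has a -38.3 kcal/mol reaction energy at B3LYP/def2-SVP//B3LYP-D3(BJ)/def2-SVP in the gas phase, in electronic energy, between the separate, relaxed molecules of the two sides. With the change of basis set comes a -42.5 kcal/mol reaction energy at B3LYP-D3(BJ)/def2-TZVP//B3LYP-D3(BJ)/def2-SVP in the gas phase, in electronic energy, between the separate, relaxed molecules of the two sides. With the change of functional comes a -55.1 kcal/mol reaction energy at ωB97X-D/def2-SVP//B3LYP-D3(BJ)/def2-SVP in the gas phase, in electronic energy, between the separate, relaxed molecules of the two sides.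

Back to the barrier, this time level against level. For the dispersion term alone, at B3LYP-D3(BJ)/def2-SVP, in electronic energy, the D3(BJ) dispersion term lowers the barrier, counted from the separated molecules, by 12.6 kcal/mol. Turning to the basis set, with B3LYP-D3(BJ)/def2-SVP as the reference, B3LYP-D3(BJ)/def2-TZVP//B3LYP-D3(BJ)/def2-SVP gives a barrier, counted from the separated molecules, that is 5.5 kcal/mol higher, in electronic energy in the gas phase. Turning to the other functional, with B3LYP-D3(BJ)/def2-SVP as the reference, ωB97X-D/def2-SVP//B3LYP-D3(BJ)/def2-SVP gives a barrier, counted from the separated molecules, that is 4.5 kcal/mol higher, in electronic energy in the gas phase. Outside that comparison, ωB97M-V/def2-TZVP, which benchmarks usually find more accurate, gives this step a barrier of 17.8 kcal/mol and a reaction energy of -52.3 kcal/mol on the same geometries.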